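Read off the drawing `CC[C:6]1=[C:2](OC)[C@H:3]2CC[C@@H:8]1[C:9]2=[O:4]>>CC[C:6]1=[CH:8]CC[CH:3]=[C:2]1OC.[C-:9]#[O+:4]`, the reacting atoms carry their groups as follows. C2 bears a methoxy group and C6 an ethyl group, and these two carbons share the ring double bond of the ketone `CC[C:6]1=[C:2](OC)[C@H:3]2CC[C@@H:8]1[C:9]2=[O:4]`. C3 is bonded to C2, and C8 is bonded to C6. Each of these two bridgehead carbons bears one hydrogen and one methylene group, and the two methylene groups are bonded to each other, which gives a two-carbon bridge between C3 and C8. C9, the carbonyl carbon, is bonded to C3, to C8 and to O4, and forms a one-carbon bridge between the two bridgeheads. Beneath that bridge lies a six-membered ring of C2, C3, the two methylene carbons, C8 and C6. On the right of the arrow stand two molecules, the diene `CCC1=CCCC=C1OC` and carbon monoxide `[C-]#[O+]`.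

The step drawn here, read from left to right, is a cheletropic loss of carbon monoxide from a cyclic ketone to a diene.

Two bonds break, C3-C9 and C8-C9, and C9 leaves with O4 as carbon monoxide. No two atoms that stand apart in the ketone become bonded in the products. The remaining changes lie in the bonds of the six-membered ring and in the carbonyl group. C3-C2 rises to a double bond, C6-C8 rises to a double bond, and C2-C6 drops to a single bond. The C9-O4 bond, drawn double in the ketone, is drawn triple in carbon monoxide, with a formal negative charge on C9 and a formal positive charge on O4; the ketone and the diene carry no formal charges.

The methoxy and ethyl groups remain on C2 and C6, which are the two inner carbons of the diene. C3 and C8 are its two outer carbons, and each keeps its one hydrogen. The two stereocentres drawn at C3 and C8 are gone in the diene. The two breaking bonds differ in their surroundings as drawn: C3-C9 ends at the carbon next to the methoxy-bearing C2, and C8-C9 ends at the carbon next to the ethyl-bearing C6. How far have C3-C9 and C8-C9 come at the saddle point of this step?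

A bond's progress is the share made of its change in Wiberg bond order from end to end of the path; the energies, electronic, in the gas phase, at B3LYP-D3(BJ)/def2-SVP, count from the minimum at the reactant end of the path. The barrier comes to 33.4 kcal/mol, the reaction energy to +4.4 kcal/mol. The saddle point in numbers: C3-C9 2.10 Å (bond order 0.40) and C8-C9 2.04 Å (bond order 0.43). There the two breaking bonds have come 55% of their way on the mean; in its class, 333 steps computed alike, the median is 58% and eight of ten lie between 56% and 60%: this step lies at the lower edge of that span, within a point of its end. Up to a reaction energy of +28.4 kcal/mol, their median, these steps make up the less uphill half, with saddle points at a median of 57%; the other half at 58%: within a point of each other: in this class the two halves do not part; this step is of the less uphill half. Its class beside two others computed alike, in the order of their median reaction energies; each gives that median and the median of how far the bonds have come at the saddle points: 166 steps of the kind an intramolecular Diels-Alder reaction: -36.3 kcal/mol, 35%; 2,117 steps of the kind a Claisen-type [3,3]-sigmatropic rearrangement of an allyl vinyl or allyl aryl ether, sulfide or amine: -16.3 kcal/mol, 44%; this step's own class, 333 steps: +28.4 kcal/mol, 58%. On a next step of this step's class allow for 2 points to either side of the class's median: eight of ten or more of its steps lie within that.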